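`CS(=O)(=O)[N:4]=[N+:6]=[N-:1].C1COC([C:2]#[CH:8])O1`

One group is swapped, and it sits on C2 of the alkyne. In one member C2 carries a 1,3-dioxolan-2-yl group, a five-membered ring with two oxygens, joined to C2 through the ring carbon between those oxygens. In the other member C2 carries a difluoromethyl group, one carbon with two fluorines and a hydrogen. The two alkynes are `C1COC([C:2]#[CH:8])O1` and `FC(F)[C:2]#[CH:8]`, and the partner in both cases is the sulfonyl azide `CS(=O)(=O)[N:4]=[N+:6]=[N-:1]`.

Which atoms react? The reaction for the dioxolanyl member is `CS(=O)(=O)[N:4]=[N+:6]=[N-:1].C1COC([C:2]#[CH:8])O1>>CS(=O)(=O)[n:4]1[n:6][n:1][c:2](C2OCCO2)[cH:8]1`. Two bonds form: N1-C2 and N4-C8. The swapped group therefore stands directly on an atom that gains a bond, while C8, which carries only hydrogen besides the alkyne carbon, is its neighbour. The product holds a five-membered ring with three nitrogens.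

Does the swap on C2 touch the barrier, and in which direction? The setting, unless another is named: electronic energy, ωB97M-V/def2-TZVP//B3LYP-D3(BJ)/def2-SVP, the gas phase, with a barrier measured from the complex of the two partners. From the difluoromethyl member to the 1,3-dioxolan-2-yl member the barrier in electronic energy above the complex of the two partners at ωB97M-V/def2-TZVP//B3LYP-D3(BJ)/def2-SVP in the gas phase goes up by 2.9 kcal/mol, from 23.2 kcal/mol to 26.1 kcal/mol.

What do the transition states look like, starting from the new bond at the changed carbon? The charges are IAO charges and the bond orders are of Wiberg's kind, in the IAO basis, at B3LYP-D3(BJ)/def2-SVP. N1-C2 and N4-C8 are about equally far along at the transition state of the 1,3-dioxolan-2-yl member. The other member comes next: N4-C8 and N1-C2 are about equally far along at the transition state of the difluoromethyl member. As for the place on the path, the transition state is early in both members.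

Do the two members part anywhere among the reacting atoms? Set side by side, the two members are about the same in the share of its change in bond order that N4-C8 has made, the share of its change in bond order that N1-C2 has made, the charge on N4, the charge on N1 and the charge on C2, all at the transition state. One atom remains, the carbon that bears the hydrogen: the charge on C8 at the transition state of the 1,3-dioxolan-2-yl member, -0.16 e, is more negative than that at the transition state of the difluoromethyl member, -0.13 e.

Where does the step end? Both products carry the sulfonyl group on N4, hydrogen on C8 and the swapped group on C2. The reaction energy in electronic energy between the minima at the two ends of the path at ωB97M-V/def2-TZVP//B3LYP-D3(BJ)/def2-SVP in the gas phase for the difluoromethyl member, -64.8 kcal/mol, is lower than that for the 1,3-dioxolan-2-yl member, -61.3 kcal/mol.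

How do the barriers read with the method used for the geometries? Computed that way, the two members show a barrier for the difluoromethyl member of 20.2 kcal/mol in electronic energy above the complex of the two partners at B3LYP-D3(BJ)/def2-SVP in the gas phase and a barrier for the 1,3-dioxolan-2-yl member of 24.8 kcal/mol in electronic energy above the complex of the two partners at B3LYP-D3(BJ)/def2-SVP in the gas phase.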